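`C[S@+:9]([CH2-:5])[CH2:4][CH:8](CC#N)CC#N`

S9 carries a formal positive charge and three carbon groups: a methyl group, the methylene carbon C5 with a formal negative charge, and the methylene carbon C4. C4 is joined to the tertiary carbon C8, which holds H8 and two cyanomethyl arms. The reaction as drawn is `C[S@+:9]([CH2-:5])[CH2:4][CH:8](CC#N)CC#N>>C[S:9][CH3:5].N#CC[C:8](CC#N)=[CH2:4]`. The step drawn here, read from left to right, is an alpha',beta elimination of a free sulfonium ylide over five centres, the ylide carbon taking the beta hydrogen, giving an alkene and a sulfide. Here C5 is the ylide carbon, and H8 on C8 is the beta hydrogen, with C8 two bonds away from S9. The atoms H8, C5, S9, C4 and C8 make up the ring of the reacting atoms at the saddle point. The H8-C8 bond breaks and the new H8-C5 bond forms. The C4-S9 bond breaks as well, and C8-C4 rises to a double bond. The neutral sulfide `C[S:9][CH3:5]` has a new methyl group at C5, and its sulfur S9 bears no formal charge. The alkene `[CH2:4]=[C:8](CC#N)CC#N` has C4 as a methylene end and keeps the two cyanomethyl arms on C8. One level throughout, B3LYP-D3(BJ)/def2-SVP, gas phase, geometries and harmonic frequencies included; in this class one molecule passes through the saddle point; each barrier is taken from the reactant at its lowest located minimum. No vibration is ever at rest; what all of them keep at absolute zero is the zero-point energy, and its change enters the barrier. -2.3 kcal/mol: that is the correction of this step, whose barrier is 6.1 kcal/mol in electronic energy and 3.8 kcal/mol with zero-point energy. With 62 of the class's steps counted the median correction is -2.2 kcal/mol; four in five range from -2.4 kcal/mol to -1.9 kcal/mol; the step told here lies inside that range. Take 2.2 kcal/mol off a further step's electronic barrier to estimate its barrier with zero-point energy; of the class's counted steps at least four in five lay within the margin, 0.3 kcal/mol. What the median correction gives here, 3.9 kcal/mol, misses the computed 3.8 kcal/mol by 0.1 kcal/mol: inside the margin. On the same geometries the more reliable ωB97M-V/def2-TZVP gives this step an electronic barrier of 15.4 kcal/mol.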